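What do the two sides of this step look like, and which bonds differ between them?

Start with the groups at the reacting atoms in `FC(F)(F)[C:2]([O:6][C@H:1](C1CC1)[CH:9]=[CH2:4])=[NH:7]`. C2 carries a trifluoromethyl group, a single bond to O6 and a double bond to N7, and N7 bears one hydrogen. O6 links C2 to C1, a stereocentre drawn with one hydrogen, a cyclopropyl ring and a vinyl group made of C9 and C4, with C4 as its methylene end. The other side of the step is `FC(F)(F)[C:2](=[O:6])[NH:7][CH2:4]/[CH:9]=[CH:1]/C1CC1`.

The step drawn here, read from left to right, is a [3,3]-sigmatropic rearrangement of an allylic imidate to an amide (the Overman type).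

Now take the product atom by atom. C2 is the carbonyl carbon of the amide, with O6 as its oxygen and N7 as its nitrogen. N7-C4 is the new bond, and O6-C1 is lost. C2-O6 rises to a double bond, and N7-C2 drops to a single bond. Along the allyl chain, C1-C9 rises to a double bond and C9-C4 drops to a single bond. C4 is a methylene group joining N7 to C9. C1 bears one hydrogen and the cyclopropyl ring and is no longer a stereocentre. The double bond is drawn trans, with C4 and the cyclopropyl ring on opposite sides.

The geometries come from B3LYP-D3(BJ)/def2-SVP and stay the same at both levels; each reaction energy is taken between the reactant and the product, each at its lowest located minimum; all energies are electronic energies in the gas phase.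

From B3LYP-D3(BJ)/def2-SVP to B3LYP-D3(BJ)/def2-TZVP this step's reaction energy goes from -19.4 kcal/mol to -18.6 kcal/mol, a shift of +0.8 kcal/mol.

Over 279 counted steps of this class, the median shift is +1.6 kcal/mol, with eight of ten between +0.6 kcal/mol and +2.5 kcal/mol; this step, one of those counted, lies inside that span.

For a further step in this class, its reaction energy at B3LYP-D3(BJ)/def2-SVP plus 1.6 kcal/mol stands for the one at B3LYP-D3(BJ)/def2-TZVP, with a margin of 1.0 kcal/mol (how far the span above reaches from its median); the margin is on the shift between the two levels alone, not on how accurate either level is.

This step by the rule: -19.4 kcal/mol plus 1.6 kcal/mol comes to -17.8 kcal/mol; the calculation at B3LYP-D3(BJ)/def2-TZVP has -18.6 kcal/mol; the difference, 0.8 kcal/mol, is inside the margin.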